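Two molecules stand on the left of `C1CC1[C:4]([CH:6]=[C:2]=[O:10])=[O:5].C1C[C:1](=[O:7])C1>>C1C[C:1]2(C1)[O:5][C:4](C1CC1)=[CH:6][C:2](=[O:10])[O:7]2`: the open chain `[O:10]=[C:2]=[CH:6][C:4](=[O:5])C1CC1` and the four-membered ketone `O=C1CCC1`. The chain carries a cyclopropyl group on C4. C4 also holds O5 and is bonded to C6, and C6 is bonded to C2, which carries O10. In the other member, `FC(F)(F)[C:4]([CH:6]=[C:2]=[O:10])=[O:5].C1C[C:1](=[O:7])C1>>FC(F)(F)[C:4]1=[CH:6][C:2](=[O:10])[O:7][C:1]2(CCC2)[O:5]1`, a trifluoromethyl group sits on C4 and everything else stays as it is. The group stands on an atom that forms no new bond, next to O5, which does. Two bonds form, O5-C1 and C2-O7, while C4-C6 rises to a double bond and C4-O5, C2-C6 and C1-O7 drop to single bonds. The product, `O=C1C=C(C2CC2)OC2(CCC2)O1`, holds a new six-membered ring.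

What should the change on C4 do to the barrier? The forecaster reasoned that the approach of O7 to C2 would carry the main share of the barrier, because the ketone oxygen should be a weak nucleophile. It reasoned that a trifluoromethyl group on C4 should withdraw electrons and make C2 a better electrophile. The forecaster expected a cyclopropyl group to feed electrons into the adjacent carbonyl and soften C2 as an electrophile. The forecaster expected the trifluoromethyl member to have the lower barrier, and it guessed a size for the gap.

The level is ωB97M-V/def2-TZVP//B3LYP-D3(BJ)/def2-SVP in the gas phase and the energies are given in electronic energy, unless something else is named; a barrier is counted from the separated molecules. On the direction of the effect, the blind forecast that the trifluoromethyl member would have the lower barrier holds: the barrier in electronic energy above the separated molecules at ωB97M-V/def2-TZVP//B3LYP-D3(BJ)/def2-SVP in the gas phase for the cyclopropyl member, 2.5 kcal/mol, is higher than that for the trifluoromethyl member, 0.5 kcal/mol. The blind forecast of 3.0 kcal/mol for the gap by which the trifluoromethyl member would lie below the other, both barriers taken in electronic energy above the separated molecules at ωB97M-V/def2-TZVP//B3LYP-D3(BJ)/def2-SVP in the gas phase, came out 1.0 kcal/mol too large, which counts as a hit. Set side by side in the calculation, the barrier in electronic energy above the separated molecules at ωB97M-V/def2-TZVP//B3LYP-D3(BJ)/def2-SVP in the gas phase of the cyclopropyl member lies 2.0 kcal/mol above that of the trifluoromethyl member. For comparison, the barrier in electronic energy above the separated molecules at B3LYP-D3(BJ)/def2-SVP in the gas phase for the trifluoromethyl member, -4.7 kcal/mol, is lower than that for the cyclopropyl member, -3.2 kcal/mol.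

What do the two saddle points look like, one bond at a time? O5 sits directly on C4, the atom with the varied group. How long is O5-C1? In the optimised structures, O5-C1 at the transition state of the cyclopropyl member, 2.22 Å, is shorter than that bond at the transition state of the trifluoromethyl member, 2.27 Å.

The other new bond starts from C2, which stands two bonds away from C4, through C6. What of C2-O7? Here C2-O7 at the transition state of the trifluoromethyl member, 1.84 Å, is shorter than that bond at the transition state of the cyclopropyl member, 1.93 Å.

Within each member the two distances also differ. C2-O7 at the transition state of the trifluoromethyl member, 1.84 Å, is shorter than O5-C1, 2.27 Å, and O5-C1 at the transition state of the cyclopropyl member, 2.22 Å, is longer than C2-O7, 1.93 Å.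

For the next question, the bond orders are of Wiberg's kind, in the IAO basis, at B3LYP-D3(BJ)/def2-SVP. How far have the two forming bonds come by the saddle point? The mean share of their change in bond order that the two forming bonds have made at the transition state of the trifluoromethyl member, 26%, and that at the transition state of the cyclopropyl member, 24%, are about the same, and the transition state is early in both members. At the transition state of the trifluoromethyl member, O5-C1 is less advanced than C2-O7.

How evenly do the bonds change? The synchronicity at the transition state of the trifluoromethyl member, 0.52, is smaller than that at the transition state of the cyclopropyl member, 0.66.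

Where does the step end? The calculation finds that the reaction energy in electronic energy between the separate, relaxed molecules of the two sides at ωB97M-V/def2-TZVP//B3LYP-D3(BJ)/def2-SVP in the gas phase for the trifluoromethyl member, -29.1 kcal/mol, and that for the cyclopropyl member, -28.3 kcal/mol, are about the same.

Does one distance at the transition state go along with the barrier in this pair?

In this pair the lower barrier in electronic energy above the separated molecules at ωB97M-V/def2-TZVP//B3LYP-D3(BJ)/def2-SVP in the gas phase goes with the shorter C2-O7 distance at the transition state.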